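Notes to self on a pair of cycloadditions. Start with the drawing: `COc1ccc([C:5]#[N+:1][O-:8])cc1.C[C:9]#[C:6]Br>>COc1ccc(-[c:5]2[n:1][o:8][c:9](C)[c:6]2Br)cc1`. The dipole here is `COc1ccc([C:5]#[N+:1][O-:8])cc1`, a nitrile oxide with the 4-methoxyphenyl group on C5 and with N1 between C5 and O8. The alkyne `C[C:9]#[C:6]Br` has bromine on C6 and a methyl group on C9. The other member is `C[Si](C)(C)[C:5]#[N+:1][O-:8].C[C:9]#[C:6]Br>>C[Si](C)(C)[c:5]1[n:1][o:8][c:9](C)[c:6]1Br`: same alkyne, same labels, but C5 carries a trimethylsilyl group, with silicon bonded straight to that carbon. That is the one change. It sits on C5 itself, an atom that gains a bond. Two bonds form in each member, C5-C6 and O8-C9. The drawn product has a five-membered ring holding O8, N1, C5, C6 and C9, with the bromine on C6 next to the group on C5.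

The forecaster reasoned that conjugation of the aryl ring with the carbon-nitrogen triple bond would stabilise the reactant. Part of that conjugation should be lost as C5 bends at the transition state, at a distortion cost. The methoxy group might help by raising the dipole's occupied orbital. Silicon should donate through the sigma framework straight into C5, with no conjugation to give up on bending. The forecaster judged that this silyl effect would outweigh the methoxy benefit. It expected the trimethylsilyl member to have the lower barrier, and it guessed a size for the gap.

Energies are given in electronic energy at ωB97M-V/def2-TZVP//B3LYP-D3(BJ)/def2-SVP in the gas phase and a barrier is counted from the separated molecules, unless something else is named. On the ordering, the blind forecast that the trimethylsilyl member would have the lower barrier does not hold: the barrier in electronic energy above the separated molecules at ωB97M-V/def2-TZVP//B3LYP-D3(BJ)/def2-SVP in the gas phase for the trimethylsilyl member, 20.3 kcal/mol, is higher than that for the 4-methoxyphenyl member, 15.2 kcal/mol. The blind forecast of 2.5 kcal/mol for the gap by which the trimethylsilyl member would lie below the other, both barriers taken in electronic energy above the separated molecules at ωB97M-V/def2-TZVP//B3LYP-D3(BJ)/def2-SVP in the gas phase, came out 7.6 kcal/mol too large. The barrier in electronic energy above the separated molecules at ωB97M-V/def2-TZVP//B3LYP-D3(BJ)/def2-SVP in the gas phase of the trimethylsilyl member lies 5.1 kcal/mol above that of the 4-methoxyphenyl member. For comparison, the barrier in electronic energy above the separated molecules at B3LYP-D3(BJ)/def2-SVP in the gas phase for the 4-methoxyphenyl member, 11.5 kcal/mol, is lower than that for the trimethylsilyl member, 15.4 kcal/mol.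

Now each transition state, bond by bond. The group stands on C5. The next bond to ask about is C5-C6. Here C5-C6 at the transition state of the 4-methoxyphenyl member, 2.28 Å, is longer than that bond at the transition state of the trimethylsilyl member, 2.22 Å. The other forming bond is O8-C9, at the oxygen end of the dipole. The bond orders are of Wiberg's kind, in the IAO basis, at B3LYP-D3(BJ)/def2-SVP. On this bond and on how far each bond has come, the two members are about the same in the O8-C9 distance, the share of its change in bond order that C5-C6 has made and the share of its change in bond order that O8-C9 has made, all at the transition state. C5-C6 and O8-C9 are about equally far along at the transition state of the 4-methoxyphenyl member. Along the path, the transition state is early in both members.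

That leaves the end of the step, the drawn ring in each case. The reaction energy in electronic energy between the separate, relaxed molecules of the two sides at ωB97M-V/def2-TZVP//B3LYP-D3(BJ)/def2-SVP in the gas phase for the trimethylsilyl member, -74.2 kcal/mol, is higher than that for the 4-methoxyphenyl member, -86.9 kcal/mol.

And the C5-C6 distance at the transition state, how does it go with the barrier?

In this pair the lower barrier in electronic energy above the separated molecules at ωB97M-V/def2-TZVP//B3LYP-D3(BJ)/def2-SVP in the gas phase goes with the longer C5-C6 distance at the transition state.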